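Can you walk me through this reaction bond by bond, and tell me how high its barrier is?

Gladly. We begin at the reactant end of the path, with the two molecules as drawn: `N[C:6](N)=[N:3]O.C=[CH:9]C>>C=[C:9](C)[C:6](N)(N)[NH:3]O`.

Take the left-hand side. In the first molecule, C6 carries two amino groups and is doubly bonded to N3, and N3 carries a hydroxyl group. The second molecule is a three-carbon alkene. Its central carbon, C9, holds a methyl group and the hydrogen H9, and it is doubly bonded to a methylene end.

Now read the right-hand side against this. C9 is bonded to C6, and it keeps its methyl group and its double bond to the methylene end. The former H9 sits on N3, which keeps its hydroxyl group. C6 keeps both amino groups. The list of changes can be read straight off the drawing: C9-C6 forms, H9-N3 forms, C9-H9 breaks, and C6-N3 drops to a single bond. That makes two bonds that form and one that breaks, all among the atoms C9, C6, N3 and H9. In the transition state, these reacting atoms form a ring of four atoms.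

Three things are open. Where along the path does the transition state lie? How high is the barrier? And do the bonds change together or one after the other?

Two conventions will help us read the numbers. The level is B3LYP-D3(BJ)/def2-SVP in the gas phase and the energies are given in electronic energy, unless something else is named; a barrier is counted from the complex of the two partners. The bond orders are of Wiberg's kind, in the IAO basis.

Start by looking at the hydrogen H9 and its two possible partners, C9 and N3, and at the gap between C9 and C6. 2% into the stretch of the path in which the bonds change, the electronic energy at B3LYP-D3(BJ)/def2-SVP in the gas phase stands at 22.4 kcal/mol above the complex of the two partners; C9-C6 is 2.68 Å long (bond order 0.01), H9-N3 is 1.75 Å long (0.07), C9-H9 is 1.14 Å long (0.85).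

Keep watching the same atoms as we move on to the top of the climb. Where does that top lie? The transition state lies at 26% of the stretch of the path in which the bonds change. 26% into the stretch of the path in which the bonds change, the electronic energy at B3LYP-D3(BJ)/def2-SVP in the gas phase stands at 74.3 kcal/mol above the complex of the two partners; C9-C6 is 2.59 Å long (bond order 0.11), H9-N3 is 1.08 Å long (0.68), C9-H9 is 1.95 Å long (0.17).

Now for your question about height. The climb to this saddle point comes out as a 74.3 kcal/mol barrier in electronic energy above the complex of the two partners at B3LYP-D3(BJ)/def2-SVP in the gas phase. Beside it stands a 75.3 kcal/mol barrier in electronic energy above the complex of the two partners at ωB97M-V/def2-TZVP//B3LYP-D3(BJ)/def2-SVP in the gas phase.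

What sort of transition state is this, then? Judged by how far the bond changes have come, the transition state is central. Compare the bonds at this saddle point. At the transition state, H9-N3 is further along than C9-C6, and at the transition state, C9-C6 is less advanced than C9-H9.

That brings us to the sequence. In what order do the bonds change? Along the path H9-N3 changes before C9-C6, and along the path C9-C6 lags behind C9-H9. Along the path C9-H9 and H9-N3 change together.

Where does each bond reach the middle of its change? C9-H9 reaches half of its change at 16% of the stretch of the path in which the bonds change. H9-N3 reaches half of its change at 18% of that stretch. C9-C6 reaches half of its change at 51% of that stretch.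

Does the path break into separate stages? The path runs in one stage.

For the closing look, turn to the gap between C9 and C6 once more, and to the former H9 on N3, toward the close of the stretch. 98% into the stretch of the path in which the bonds change, the electronic energy at B3LYP-D3(BJ)/def2-SVP in the gas phase stands at 36.3 kcal/mol above the complex of the two partners; C9-C6 is 1.86 Å long (bond order 0.80), H9-N3 is 1.02 Å long (0.91), C9-H9 is 2.61 Å long (0.00). The point at 98% of that stretch is not the path's end: its energy stands 26.4 kcal/mol above the minimum at the product end of the path. The calculation gives a reaction energy in electronic energy between the minima at the two ends of the path at B3LYP-D3(BJ)/def2-SVP in the gas phase that comes to 9.9 kcal/mol.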